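We have two bonds to make and two to break in `[BH3-:1][NH3+:6].C[C:2](C)=[N:5]c1cccc(C#N)c1>>[BH2:1][NH2:6].C[CH:2](C)[NH:5]c1cccc(C#N)c1`: H6-N5 and H1-C2 form, and H6-N6 and B1-H1 break. In the same step, C2-N5 drops to a single bond. Let us read the left side slowly. B1 bears a formal negative charge and N6 a formal positive one, and each of them holds the hydrogen that has to leave. C2 carries two methyl groups, and N5 carries a benzene ring with a cyano group. So H6 travels from N6 to N5, and H1 travels from B1 to C2. As drawn, from left to right, this step is a transfer of two hydrogens from an amine borane to an imine.

The saddle point and the minima on both sides are optimised at B3LYP-D3(BJ)/def2-SVP, and every other level here is a single point on those geometries. Two questions stand on the board. How high is the barrier for this hydrogen pair at the level that found the saddle point? And how far does that number differ at the other levels? Before we write any energy, what follows is electronic energy at B3LYP-D3(BJ)/def2-SVP in the gas phase wherever nothing else is named, with each barrier counted from the separated molecules.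

We start with the shifts, taking one functional at a time and, within it, one basis set after another. We keep the functional of the geometry and take the other basis set. Going from B3LYP-D3(BJ)/def2-SVP to B3LYP-D3(BJ)/def2-TZVP//B3LYP-D3(BJ)/def2-SVP, in electronic energy in the gas phase, raises the barrier, counted from the separated molecules, by 4.9 kcal/mol. Now we change the functional and return to the basis set of the geometry. Going from B3LYP-D3(BJ)/def2-SVP to ωB97X-D/def2-SVP//B3LYP-D3(BJ)/def2-SVP, in electronic energy in the gas phase, raises the barrier, counted from the separated molecules, by 1.4 kcal/mol. Then we take that same functional with the other basis set. Going from B3LYP-D3(BJ)/def2-SVP to ωB97X-D/def2-TZVP//B3LYP-D3(BJ)/def2-SVP, in electronic energy in the gas phase, raises the barrier, counted from the separated molecules, by 5.8 kcal/mol. The remaining level has a functional and a basis set of its own. Going from B3LYP-D3(BJ)/def2-SVP to M06-2X/6-31G(d)//B3LYP-D3(BJ)/def2-SVP, in electronic energy in the gas phase, raises the barrier, counted from the separated molecules, by 3.7 kcal/mol.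

With the shifts written down, we put the barriers themselves in a column, in the same order. The calculation opens with a barrier in electronic energy above the separated molecules at B3LYP-D3(BJ)/def2-SVP in the gas phase that comes to 5.6 kcal/mol. Beneath it we write a barrier in electronic energy above the separated molecules at B3LYP-D3(BJ)/def2-TZVP//B3LYP-D3(BJ)/def2-SVP in the gas phase that comes to 10.5 kcal/mol. The next line carries a barrier in electronic energy above the separated molecules at ωB97X-D/def2-SVP//B3LYP-D3(BJ)/def2-SVP in the gas phase that comes to 7.0 kcal/mol. Under that stands a barrier in electronic energy above the separated molecules at ωB97X-D/def2-TZVP//B3LYP-D3(BJ)/def2-SVP in the gas phase that comes to 11.4 kcal/mol. The column closes with a barrier in electronic energy above the separated molecules at M06-2X/6-31G(d)//B3LYP-D3(BJ)/def2-SVP in the gas phase that comes to 9.3 kcal/mol.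

There is one further question, and it concerns the two ends of the path: what separates the relaxed molecules on the left from those on the right? We keep the same order of levels. At the head of this second column we have a -29.6 kcal/mol reaction energy in electronic energy between the separate, relaxed molecules of the two sides at B3LYP-D3(BJ)/def2-SVP in the gas phase. Then comes a -27.9 kcal/mol reaction energy in electronic energy between the separate, relaxed molecules of the two sides at B3LYP-D3(BJ)/def2-TZVP//B3LYP-D3(BJ)/def2-SVP in the gas phase. The third line holds a -32.0 kcal/mol reaction energy in electronic energy between the separate, relaxed molecules of the two sides at ωB97X-D/def2-SVP//B3LYP-D3(BJ)/def2-SVP in the gas phase. The fourth line holds a -30.0 kcal/mol reaction energy in electronic energy between the separate, relaxed molecules of the two sides at ωB97X-D/def2-TZVP//B3LYP-D3(BJ)/def2-SVP in the gas phase. We finish the board with a -28.2 kcal/mol reaction energy in electronic energy between the separate, relaxed molecules of the two sides at M06-2X/6-31G(d)//B3LYP-D3(BJ)/def2-SVP in the gas phase.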